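A: Here is the step. `[Pd+:5]([c:3]1ccc2nc(NC(=O)c3ccc(C(C)(C)C)cc3)cn2c1)(<-[P:1](C(C)C)(C(C)C)C(C)C)<-[OH:6][B-:2]1([c:4]2ccc(F)cc2)OCCO1>>[Pd:5]([c:3]1ccc2nc(NC(=O)c3ccc(C(C)(C)C)cc3)cn2c1)(<-[P:1](C(C)C)(C(C)C)C(C)C)([c:4]1ccc(F)cc1)<-[OH:6][B:2]1OCCO1`

B: Start at the tert-butyl group at the end of the drawing. It sits on a benzene ring, whose carbonyl carbon leads through an amide nitrogen to the imidazopyridine, and that fused ring system reaches the metal through C3.

A: What else sits on Pd5?

B: P1 belongs to triisopropylphosphine. The remaining neighbour is O6, a hydroxyl oxygen that also sits on B2.

A: Boron then carries O6, the fluorophenyl group through C4, and the oxygens of an ethylene glycol ring. What does the step do with them?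

B: The step is a transmetalation, in which an aryl group moves from boron to palladium. One bond is made, Pd5-C4, and one is lost, C4-B2. This is one step of the cycle, from a complex taken as formed.

A: Now the blind forecast, from the drawing alone.

B: The forecaster saw a cationic palladium holding C3, P1 and O6, with a vacant site opposite P1, and reasoned that the electron-rich ipso carbon C4 should already lean toward that vacancy in a loose contact. It pictured the aryl group passing through a compact ring of Pd5, O6, B2 and C4, with little reorganisation needed, since boron is anionic and the metal electrophilic. It counted the costs as ring strain, placing C4 opposite a strongly donating phosphine, and some crowding from the isopropyl groups, and settled on a barrier of middling height. At the saddle point it pictured the forming bond only modestly longer than a finished one, and the breaking bond stretched, with boron beginning to flatten. For the overall energy it weighed the neutralised zwitterion, a strong metal-aryl bond and a planar boron held by its oxygens against O6 becoming a weak donor opposite the strongly trans-influencing aryl group, and it settled on a middling release of energy.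

A: What did the calculation give for the climb?

B: Energies are electronic, for the gas phase, and a barrier counts from the starting minimum. The neural network potential OrbMol v2 was trained to reproduce ωB97M-V/def2-TZVPD; only one starting conformer was followed. The path runs over a barrier of 11.9 kcal/mol. The guess for the barrier, 14.0 kcal/mol, lay 2.1 kcal/mol too high.

A: And the two ends of the step?

B: Start and end differ by 0.2 kcal/mol and count as level. On end minus start the forecaster said -8.0 kcal/mol, which is 7.8 kcal/mol too low.

A: How are the atoms arranged on the metal at the top?

B: Around Pd5, C4 faces P1 and O6 faces C3 at the transition state.

A: What does the forming bond do?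

B: In the form it leaves Pd5-C4 is 2.37 Å, at the transition state 2.14 Å, in the form it reaches 2.03 Å. For the forming bond at the saddle point the guess was 2.20 Å, 0.06 Å too long.

A: And the breaking bond?

B: In the form it leaves C4-B2 is 1.64 Å, at the transition state 2.00 Å. On the breaking bond at the saddle point the forecaster said 1.90 Å, which is 0.10 Å too short.

A: What happens at boron and in the ring?

B: The total of the angles between the oxygens at B2 goes from 324° in the form it leaves to 341° at the transition state and to 360° in the form it reaches. At the transition state B2-O6 comes to 1.46 Å; it is 1.56 Å in the form it leaves and 1.39 Å in the form it reaches. At the transition state the angle C4-Pd5-O6 comes to 79°; it is 68° in the form it leaves and 86° in the form it reaches.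

A: And the other bonds to the metal?

B: Pd5-P1 goes from 2.26 Å in the form it leaves to 2.32 Å at the transition state and to 2.40 Å in the form it reaches. Pd5-C3 stays at 1.98 Å throughout.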